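Start with what stands on the reacting atoms. The nitrile oxide `N#C[C:2]#[N+:8][O-:9]` has C2 as its carbon, and C2 carries a cyano group as its one substituent. C2 is triply bonded to N8 as drawn, N8 bears the positive formal charge, and O9 bears the negative one and is bonded to N8 alone.

The other partner, `CO[C:1]1=[CH:7]CCC1=O`, is a cyclopentenone with a methoxy group on its double bond. Its ring has five atoms. The double bond runs between C1 and C7. C1 carries the methoxy group and is bonded directly to the carbonyl carbon of the ring. C7 carries one hydrogen and is bonded to a ring methylene, and a second methylene joins that one to the carbonyl carbon.

The two molecules join end to end. Two new bonds form in the same step: C2-C1 and O9-C7. In that step C2-N8 drops to a double bond and C1-C7 drops to a single bond. The reacting atoms C1, C2, N8, O9 and C7 make up a ring of five atoms at the transition state.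

The product is `CO[C@:1]12C(=O)CC[C@H:7]1[O:9][N:8]=[C:2]2C#N`, with two five-membered rings that share the bond between C1 and C7. One ring is the original carbocycle, with its carbonyl group unchanged. The new ring runs through C1, C2, N8, O9 and C7. The cyano group stays on C2, which is now a ring carbon doubly bonded to N8. The methoxy group stays on C1, which has no hydrogen and is bonded to its oxygen, to C2, to C7 and to the carbonyl carbon. C7 keeps its hydrogen and now carries O9. O9 stays bonded to N8. C1 and C7 are both stereocentres as drawn.

For this reaction's class there is a card, counted over 31 reactions that we computed ourselves; as drawn, each is a 1,3-dipolar cycloaddition of a nitrile oxide to an alkene, and each has a path that joins its two ends; all of them pair a nitrile oxide with a cyclic enone, come from parent structures in which the group on the nitrile oxide's carbon and the group on the double-bond carbon beside the carbonyl carbon of the cyclopentenone are varied, and have 13 to 17 non-hydrogen atoms in all. A barrier counts from the separated molecules; all energies are electronic, at ωB97M-V/def2-TZVP//B3LYP-D3(BJ)/def2-SVP in the gas phase. Eight of ten barriers of the card lie between 7.8 kcal/mol and 14.8 kcal/mol; the median is 11.9 kcal/mol. The card's test on itself: each member is left out in turn and given the median of the others; the mean absolute error is 2.2 kcal/mol, and 58% of the estimates lie within two kcal/mol. The card's estimate for this reaction, made without it, comes to 11.7 kcal/mol. The calculation gives a barrier of 16.5 kcal/mol. That lies over the upper end of the span of the card's middle eight tenths. The estimate missed by 4.8 kcal/mol, too low; that is larger than the card's mean error of 2.2 kcal/mol. At the saddle point, C2-C1 measures 2.10 Å to 2.29 Å in eight of ten of the card's reactions, 2.20 Å by the card's estimate and 2.30 Å in the calculation; O9-C7 measures 2.11 Å to 2.58 Å in eight of ten of the card's reactions, 2.41 Å by the card's estimate and 2.18 Å in the calculation. Judged by how far the bond changes have come, the transition state is early.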